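`C[N:2]1[CH2:3][C@@:8](C)(c2ccc([N+](=O)[O-])cc2)[C:7]1=O`

The bonds to watch are C8-C7 and C3-N2 in `C[N:2]1[CH2:3][C@@:8](C)(c2ccc([N+](=O)[O-])cc2)[C:7]1=O>>C[N:2]=[C:7]=O.C[C:8](c1ccc([N+](=O)[O-])cc1)=[CH2:3]`. Both of them break. On the product side C8-C3 rises to a double bond, and N2-C7 rises to a double bond as well. The starting material `C[N:2]1[CH2:3][C@@:8](C)(c2ccc([N+](=O)[O-])cc2)[C:7]1=O` is a four-membered ring: a nitrogen with a methyl group on it, a methylene, a quaternary carbon and a carbonyl carbon. C8 is the quaternary carbon, and it holds a methyl group and a para-nitrophenyl ring. Two molecules come away, the isocyanate `CN=C=O` and the alkene `C=C(C)c1ccc([N+](=O)[O-])cc1`.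

As drawn, from left to right, this step is a [2+2] cycloreversion of a beta-lactam to an alkene and an isocyanate.

What I want from the calculation is plain. How high is the saddle point above the ring, and how much does that number depend on the level somebody happened to pick? The saddle point and the minima on both sides were optimised at B3LYP-D3(BJ)/def2-SVP, and every other level here is a single point on those geometries.

What follows is electronic energy at B3LYP-D3(BJ)/def2-SVP in the gas phase, with each barrier counted from the reactant at its lowest located minimum, wherever nothing else is named. To break the ring, the step has to clear a 56.4 kcal/mol barrier at B3LYP-D3(BJ)/def2-SVP in the gas phase, in electronic energy, above the reactant at its lowest located minimum. Between the ring and its two products the calculation has a 16.8 kcal/mol reaction energy at B3LYP-D3(BJ)/def2-SVP in the gas phase, in electronic energy, between the separate, relaxed molecules of the two sides.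

How much of that barrier hangs on the dispersion term? At B3LYP-D3(BJ)/def2-SVP, in electronic energy, the D3(BJ) dispersion term moves the barrier, counted from the reactant at its lowest located minimum, by 0.6 kcal/mol: the two values count as about the same. With that term stripped away, the ring faces a 57.0 kcal/mol barrier at B3LYP/def2-SVP//B3LYP-D3(BJ)/def2-SVP in the gas phase, in electronic energy, above the reactant at its lowest located minimum. The products then stand at a 10.4 kcal/mol reaction energy at B3LYP/def2-SVP//B3LYP-D3(BJ)/def2-SVP in the gas phase, in electronic energy, between the separate, relaxed molecules of the two sides.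

Now a different functional, taken on two basis sets. Start with M06-2X/6-31G(d). The ring here faces a 61.2 kcal/mol barrier at M06-2X/6-31G(d)//B3LYP-D3(BJ)/def2-SVP in the gas phase, in electronic energy, above the reactant at its lowest located minimum. Its products stand at a 19.9 kcal/mol reaction energy at M06-2X/6-31G(d)//B3LYP-D3(BJ)/def2-SVP in the gas phase, in electronic energy, between the separate, relaxed molecules of the two sides. How far is that barrier from the one we began with? With B3LYP-D3(BJ)/def2-SVP as the reference, M06-2X/6-31G(d)//B3LYP-D3(BJ)/def2-SVP gives a barrier, counted from the reactant at its lowest located minimum, that is 4.8 kcal/mol higher, in electronic energy in the gas phase.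

Then comes M06-2X/6-311+G(d,p), the same functional on the other basis set. The step now has a 59.1 kcal/mol barrier at M06-2X/6-311+G(d,p)//B3LYP-D3(BJ)/def2-SVP in the gas phase, in electronic energy, above the reactant at its lowest located minimum. For the products the calculation has a 16.1 kcal/mol reaction energy at M06-2X/6-311+G(d,p)//B3LYP-D3(BJ)/def2-SVP in the gas phase, in electronic energy, between the separate, relaxed molecules of the two sides. Set beside the starting reference, with B3LYP-D3(BJ)/def2-SVP as the reference, M06-2X/6-311+G(d,p)//B3LYP-D3(BJ)/def2-SVP gives a barrier, counted from the reactant at its lowest located minimum, that is 2.7 kcal/mol higher, in electronic energy in the gas phase.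

Two further functionals remain. PBE0-D3(BJ)/def2-SVP stays on the basis set of the geometries. The ring faces a 63.2 kcal/mol barrier at PBE0-D3(BJ)/def2-SVP//B3LYP-D3(BJ)/def2-SVP in the gas phase, in electronic energy, above the reactant at its lowest located minimum here. On the product side stands a 25.5 kcal/mol reaction energy at PBE0-D3(BJ)/def2-SVP//B3LYP-D3(BJ)/def2-SVP in the gas phase, in electronic energy, between the separate, relaxed molecules of the two sides. And the distance from our reference? With B3LYP-D3(BJ)/def2-SVP as the reference, PBE0-D3(BJ)/def2-SVP//B3LYP-D3(BJ)/def2-SVP gives a barrier, counted from the reactant at its lowest located minimum, that is 6.8 kcal/mol higher, in electronic energy in the gas phase.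

The final level, ωB97X-D/def2-TZVP, brings a new functional and a new basis set at once. The saddle point now carries a 61.6 kcal/mol barrier at ωB97X-D/def2-TZVP//B3LYP-D3(BJ)/def2-SVP in the gas phase, in electronic energy, above the reactant at its lowest located minimum. The products come out with a 16.7 kcal/mol reaction energy at ωB97X-D/def2-TZVP//B3LYP-D3(BJ)/def2-SVP in the gas phase, in electronic energy, between the separate, relaxed molecules of the two sides. One last look at the reference level for this barrier: with B3LYP-D3(BJ)/def2-SVP as the reference, ωB97X-D/def2-TZVP//B3LYP-D3(BJ)/def2-SVP gives a barrier, counted from the reactant at its lowest located minimum, that is 5.2 kcal/mol higher, in electronic energy in the gas phase.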